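Which groups sit on or next to the reacting atoms of `CS[C:11]1=[C:1](C)[C@H:10]2[O:8][C:7](=O)[C@:3]1(Cl)[CH:2]=[CH:5]2>>O=[C:7]=[O:8].CS[c:11]1[c:3](Cl)[cH:2][cH:5][cH:10][c:1]1C`? C3 carries a chlorine and C10 a hydrogen, and these two carbons are the bridgeheads of the bicycle. C7, the partner of C3 in a bond that breaks, is a carbonyl carbon bound to the ring oxygen O8, and O8 is bonded to C10. C11, next to C3, bears a methylsulfanyl group; C1, next to C10, bears a methyl group.

As drawn, from left to right, this step is a retro-Diels-Alder loss of carbon dioxide from the bicyclic adduct of a 2-pyrone and an alkyne.

What joins the two bridgeheads in the reactant? Three bridges do: the ester bridge of C7 and O8, the double bond between C11 and C1, and the double bond between C2 and C5, whose carbons carry one hydrogen each.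

Which bonds are gone on the product side, and which are new? C3-C7 and C10-O8 break, and no bond forms between atoms that were apart.

What are the two products? The ester bridge leaves as carbon dioxide, `O=[C:7]=[O:8]`, and O8-C7 rises to a double bond. The other product is the benzene `CS[c:11]1[c:3](Cl)[cH:2][cH:5][cH:10][c:1]1C`, whose ring runs through C3, C2, C5, C10, C1 and C11.

All energies are electronic energies in the gas phase; both levels are run on one set of geometries, from B3LYP-D3(BJ)/def2-SVP; a reaction energy is the difference between the separate, relaxed molecules of the two sides.

From B3LYP-D3(BJ)/def2-SVP to ωB97M-V/def2-TZVP this step's reaction energy goes from -47.8 kcal/mol to -44.4 kcal/mol; that is a shift of +3.4 kcal/mol.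

In this class, with 367 steps counted, the median shift is +3.6 kcal/mol and eight of ten fall between +3.0 kcal/mol and +4.4 kcal/mol; this step is among those counted and lies inside that span.

As to a further step of the class, add 3.6 kcal/mol to its reaction energy at B3LYP-D3(BJ)/def2-SVP to estimate the one at ωB97M-V/def2-TZVP; the margin is 0.8 kcal/mol (how far the span above reaches from its median); that margin is on the change of level alone.

On this step: -47.8 kcal/mol plus 3.6 kcal/mol gives -44.2 kcal/mol; the calculation at ωB97M-V/def2-TZVP has -44.4 kcal/mol; 0.2 kcal/mol apart, inside the margin.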